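`CCC[C-:5]([C:7](C)=[CH2:1])[N+:3](C)=[CH2:4]`

C4-C1 is the one bond we have to make here, and the drawing marks no bond to break outright: `CCC[C-:5]([C:7](C)=[CH2:1])[N+:3](C)=[CH2:4]>>CCC[C:5]1=[C:7](C)[CH2:1][CH2:4][N:3]1C`. As drawn, from left to right, this step is a 1,5-electrocyclisation of a C-vinyl azomethine ylide. Let us follow the other lines on the board. N3-C4 drops to a single bond, C7-C1 drops to a single bond, and C5-C7 rises to a double bond. The product is drawn with a five-membered ring holding one nitrogen.

Now the groups. A propyl chain sits on C5, which carries the formal minus charge. A methyl group sits on C7, and another sits on N3, which carries the formal plus charge. C1 and C4 are both bare methylene ends, and these are the two carbons that have to meet.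

So we put some questions on the board. How close have C4 and C1 come at the saddle point? How far has the new bond travelled, and where do the other three bonds stand by then? Does the charge on the two methylene carbons change on the way in? How high is the climb, and where does the step end?

We read bonds and atoms by one convention: charges are IAO charges and bond orders are Wiberg bond orders in the IAO basis, at B3LYP-D3(BJ)/def2-SVP. In the calculation, the saddle point shows C4-C1 measuring 2.49 Å at the transition state, and the closed ring has C4-C1 measuring 1.54 Å at the product end of the path. In bond order, we find C4-C1 with a bond order of 0.39 at the transition state. C4-C1 has made 27% of its change in bond order. For the other three bonds on our list, the same structure has C5-C7 with a bond order of 1.41, N3-C4 with a bond order of 1.30 and C7-C1 with a bond order of 1.47. Where does this place the saddle point between reactant and product? The saddle point is early.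

Now the two methylene carbons. The starting structure has C4 with a charge of -0.32 e at the reactant end of the path and C1 with a charge of -0.38 e. The saddle point has C4 with a charge of -0.27 e at the transition state and C1 with a charge of -0.36 e.

Does anything stop along the way? The path runs in one stage.

We come to the energies, with one convention for them: unless the sentence names something else, read every energy as electronic energy at ωB97M-V/def2-TZVP on geometries from B3LYP-D3(BJ)/def2-SVP in the gas phase and every barrier as measured from the reactant at its lowest located minimum. The climb comes out as a barrier of 8.2 kcal/mol in electronic energy above the reactant at its lowest located minimum at ωB97M-V/def2-TZVP//B3LYP-D3(BJ)/def2-SVP in the gas phase. The calculation then closes the step with a -51.8 kcal/mol reaction energy in electronic energy between the reactant and the product, each at its lowest located minimum at ωB97M-V/def2-TZVP//B3LYP-D3(BJ)/def2-SVP in the gas phase.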